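A: Start with the drawing: `[CH2:4]=[CH:10]/[C:8](=[CH:3]\[CH:9]=[CH:1]/[CH3:11])c1cc(F)cc(F)c1`. C8 carries the difluorophenyl group and a vinyl group made of C10 and C4, and it is double-bonded to C3. Along the chain stand C9 and C1, joined by a second double bond. C1 then carries the methyl carbon C11, and C11 holds H11.

B: Does the aryl ring take part in any bond change?

A: The ring keeps its drawn bonds on both paths, and its two fluorine atoms stay in place. The action lies in the chain, and H11 is the atom that travels.

B: Where can H11 go?

A: To two places. One path is the one-five hydrogen shift to Z-alkene: `C=C/[C:8](c1cc(F)cc(F)c1)=[CH:3]\[CH:9]=[CH:1]/[CH3:11]>>C=C[C@H:8](c1cc(F)cc(F)c1)/[CH:3]=[CH:9]\[CH:1]=[CH2:11]`. Here H11-C8 forms and H11-C11 breaks. The other path is the one-seven hydrogen shift to EZ-alkenes: `Fc1cc(F)cc(/[C:8]([CH:10]=[CH2:4])=[CH:3]/[CH:9]=[CH:1]\[CH3:11])c1>>Fc1cc(F)cc([C:8](=[CH:10]/[CH3:4])/[CH:3]=[CH:9]\[CH:1]=[CH2:11])c1`. Here H11-C4 forms and H11-C11 breaks.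

B: And the chain between those atoms?

A: On both paths C3-C8 drops to a single bond and C9-C3 rises to a double bond. C1-C9 drops to a single bond and C11-C1 rises to a double bond. On the one-seven path alone, C10-C4 drops to a single bond and C8-C10 rises to a double bond.

B: What do the two drawn products look like?

A: In the one-five product, C8 has four single bonds, to the former H11, the aryl group, the vinyl group and C3. In the one-seven product, C4 is a methyl carbon and C8 keeps a double bond, now to C10. C11 is a methylene end in both.

B: What would one expect from the structures alone?

A: The forecaster reasoned that the aryl group and the vinyl group on C8 would make it a demanding carbon to receive H11. It reasoned that both groups would lose their conjugation with the remaining diene. The forecaster expected that C4 would be an open terminal methylene to receive H11. It reasoned that the one-seven product would keep a conjugated triene with the aryl group still conjugated. The forecaster expected that the one-seven hydrogen shift would have the lower barrier, and it guessed a figure for the gap as well. Barriers are counted from the reactant at its lowest located minimum; unless something else is named they are given in electronic energy, in the gas phase, at ωB97M-V/def2-TZVP//B3LYP-D3(BJ)/def2-SVP. The blind forecast that the one-seven hydrogen shift to EZ-alkenes path would have the lower barrier holds: the barrier in electronic energy above the reactant at its lowest located minimum at ωB97M-V/def2-TZVP//B3LYP-D3(BJ)/def2-SVP in the gas phase on the one-five hydrogen shift to Z-alkene path, 42.2 kcal/mol, is higher than that on the one-seven hydrogen shift to EZ-alkenes path, 27.6 kcal/mol.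

B: The size of the gap?

A: The blind forecast of 9.0 kcal/mol for the gap by which the one-seven hydrogen shift to EZ-alkenes path would lie below the other, both barriers taken in electronic energy above the reactant at its lowest located minimum at ωB97M-V/def2-TZVP//B3LYP-D3(BJ)/def2-SVP in the gas phase, came out 5.6 kcal/mol too small.

B: Then state the computed gap and the verdict on the two paths.

A: Set side by side, the barrier in electronic energy above the reactant at its lowest located minimum at ωB97M-V/def2-TZVP//B3LYP-D3(BJ)/def2-SVP in the gas phase of the one-seven hydrogen shift to EZ-alkenes path lies 14.6 kcal/mol below that of the one-five hydrogen shift to Z-alkene path. The one-seven hydrogen shift to EZ-alkenes path is favoured over the one-five hydrogen shift to Z-alkene path, of the paths computed.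

B: What do the two transition states look like?

A: By bond order is meant the Wiberg bond order in the IAO basis, by charge the IAO charge, at B3LYP-D3(BJ)/def2-SVP. The transition state is central in both paths. The two paths are about the same in the mean share of their change in bond order that the two forming and breaking bonds have made, the charge on H11, the charge on C11 and the synchronicity, all at the transition state.

B: What of the two bonds to the travelling hydrogen on the one-seven path?

A: At that saddle point, H11-C11 and H11-C4 are about equally far along at the transition state of the one-seven hydrogen shift to EZ-alkenes path.

B: And the carbons that receive H11 on each path?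

A: The calculation shows a charge of -0.08 e on C8 at the transition state of the one-five hydrogen shift to Z-alkene path beside a charge of -0.33 e on C4 at the transition state of the one-seven hydrogen shift to EZ-alkenes path.

B: How do the two sides of each step compare?

A: Between reactant and product, the reaction energy in electronic energy between the separate, relaxed molecules of the two sides at ωB97M-V/def2-TZVP//B3LYP-D3(BJ)/def2-SVP in the gas phase on the one-five hydrogen shift to Z-alkene path, 6.9 kcal/mol, is higher than that on the one-seven hydrogen shift to EZ-alkenes path, 0.7 kcal/mol.

B: One more check: what do the same two barriers look like from the calculation that supplied the geometries?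

A: The barrier in electronic energy above the reactant at its lowest located minimum at B3LYP-D3(BJ)/def2-SVP in the gas phase on the one-seven hydrogen shift to EZ-alkenes path, 21.7 kcal/mol, is lower than that on the one-five hydrogen shift to Z-alkene path, 40.6 kcal/mol.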